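Question: how does ethylene insert into the acyl-oxygen bond of the imino ester, and where along the path do the bonds change?

The two partners are `[CH2:2]=[CH2:6]` and `[H]/N=C/[C:4](=O)[O:9]C`, and the product is `[H]/N=C/[C:4](=O)[CH2:2][CH2:6][O:9]C`. C2 and C6 are the two methylene carbons of the alkene and carry nothing but hydrogen. C4 is the carbonyl carbon of the ester group. Its neighbours are the carbonyl oxygen, the carbon of the imine group and the methoxy oxygen O9, which bears a methyl group. Going to the product, C2-C4 forms, C6-O9 forms and C4-O9 breaks. The alkene bond C6-C2 drops to a single bond. The reacting atoms C2, C4, O9 and C6 form a ring of four atoms at the transition state.

What would one expect from the structures alone? The forecaster reasoned that a four-centre exchange between two closed-shell partners forces the new bonds into an arrangement with poor overlap. It reasoned further that the acyl-oxygen bond of an ester is strong and stabilised by delocalisation, so the barrier was expected to lie above typical pericyclic values. The forecaster thought that the neighbouring imine makes C4 more electrophilic, so that C2 should attack it first. The acyl-oxygen bond was expected to weaken only once the carbon-carbon bond had developed, with O9 then expected to slide across to C6. The forecaster pictured the path in two stages, with carbon-carbon bond formation expected to come before the migration of oxygen. The forecaster judged the exchange to be moderately exothermic, so the transition state should sit midway between reactant complex and product.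

Now the path itself, from the reactant end. Two conventions are needed: energies are given in electronic energy at B3LYP-D3(BJ)/def2-SVP in the gas phase, unless something else is named, and a barrier is counted from the complex of the two partners; and bond orders are Wiberg bond orders in the IAO basis and charges are IAO charges. The thing to look at near the start is how the two alkene carbons stand to C4 and O9 while the ester bond is still in place: 2% into the stretch of the path in which the bonds change, the electronic energy at B3LYP-D3(BJ)/def2-SVP in the gas phase stands at 18.8 kcal/mol above the complex of the two partners; C2-C4 is 2.50 Å long (bond order 0.04), C6-O9 is 2.37 Å long (0.02), C4-O9 is 1.36 Å long (0.99).

Next comes the top of the profile. The calculation finds a 50.0 kcal/mol barrier in electronic energy above the complex of the two partners at B3LYP-D3(BJ)/def2-SVP in the gas phase. On the same geometries, the second level gives a 52.6 kcal/mol barrier in electronic energy above the complex of the two partners at ωB97M-V/def2-TZVP//B3LYP-D3(BJ)/def2-SVP in the gas phase. As to the height, the blind forecast of 60.0 kcal/mol for the barrier in electronic energy above the complex of the two partners at B3LYP-D3(BJ)/def2-SVP in the gas phase was 10.0 kcal/mol too high.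

Where on the stretch does this top lie? The transition state lies at 43% of the stretch of the path in which the bonds change. Regarding its position, the blind forecast that the transition state would be central holds: judged by how far the bond changes have come, the transition state is central. For the oxygen, which holds one bond and takes up another, C6-O9 and C4-O9 are about equally far along at the transition state.

Do the bonds change one after the other? C2-C4 is half changed at 42% of the stretch of the path in which the bonds change, and C4-O9 is half changed at 53% of that stretch. On the sequence: the blind forecast that C2-C4 would change before C4-O9 along the path has the numbers leaning in its favour: they put C2-C4 ahead, though not by enough on every measure for a firm call. The forecast that the path would run in two stages does not hold: the path runs in one stage.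

What remains is the product end, where the two new bonds and the old ester bond are the distances to inspect: 98% into the stretch of the path in which the bonds change, the electronic energy at B3LYP-D3(BJ)/def2-SVP in the gas phase stands at 8.4 kcal/mol above the complex of the two partners; C2-C4 is 1.54 Å long (bond order 0.94), C6-O9 is 1.43 Å long (0.93), C4-O9 is 2.11 Å long (0.11).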